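The reactant `CC[CH-:5][N+:9](C)(C)[CH2:1][CH3:3]` places its two formal charges on neighbouring atoms: C5 bears the negative charge and N9 the positive one. C5 carries an ethyl group and one hydrogen. N9 carries two methyl groups and another ethyl group, in which C1 is the methylene carbon and C3 the methyl carbon; C3 holds the named hydrogen H3. The reaction as drawn is `CC[CH-:5][N+:9](C)(C)[CH2:1][CH3:3]>>CC[CH2:5][N:9](C)C.[CH2:1]=[CH2:3]`. As drawn, from left to right, this step is an alpha',beta elimination of a free ammonium ylide over five centres, the ylide carbon taking the beta hydrogen, giving an alkene and a tertiary amine. Read from the drawing, H3-C5 forms, while H3-C3 and C1-N9 break. C3-C1 rises to a double bond in ethene, `C=C`, and N9 ends as the nitrogen of `CCCN(C)C`, with both formal charges gone.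

The drawing leaves the energies open. How high does the saddle point of this step lie above the reactant? What energy separates the two sides? How far do these numbers differ from level to level? The saddle point and the minima on both sides were optimised at B3LYP-D3(BJ)/def2-SVP in the gas phase, and each further level discussed here is a single point on those geometries. What follows is electronic energy at B3LYP-D3(BJ)/def2-SVP in the gas phase wherever nothing else is named, with each barrier counted from the reactant at its lowest located minimum. At the geometry's own level, the calculation finds a barrier of 5.9 kcal/mol in electronic energy above the reactant at its lowest located minimum at B3LYP-D3(BJ)/def2-SVP in the gas phase. For the step as a whole, the same level gives a reaction energy of -40.0 kcal/mol in electronic energy between the separate, relaxed molecules of the two sides at B3LYP-D3(BJ)/def2-SVP in the gas phase.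

Now the basis set is exchanged, beginning with the first single-point level. The step there has a barrier of 6.5 kcal/mol in electronic energy above the reactant at its lowest located minimum at B3LYP-D3(BJ)/6-31G(d)//B3LYP-D3(BJ)/def2-SVP in the gas phase. Its overall energy change comes out as a reaction energy of -39.6 kcal/mol in electronic energy between the separate, relaxed molecules of the two sides at B3LYP-D3(BJ)/6-31G(d)//B3LYP-D3(BJ)/def2-SVP in the gas phase. Going from B3LYP-D3(BJ)/def2-SVP to B3LYP-D3(BJ)/6-31G(d)//B3LYP-D3(BJ)/def2-SVP, in electronic energy in the gas phase, moves the barrier, counted from the reactant at its lowest located minimum, by 0.6 kcal/mol, which counts as about the same.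

The remaining basis set is treated in the same way, and what is said of it concerns this one saddle point. The calculation here yields a barrier of 6.4 kcal/mol in electronic energy above the reactant at its lowest located minimum at B3LYP-D3(BJ)/def2-TZVP//B3LYP-D3(BJ)/def2-SVP in the gas phase. For the overall step, the computed value is a reaction energy of -41.3 kcal/mol in electronic energy between the separate, relaxed molecules of the two sides at B3LYP-D3(BJ)/def2-TZVP//B3LYP-D3(BJ)/def2-SVP in the gas phase. Going from B3LYP-D3(BJ)/def2-SVP to B3LYP-D3(BJ)/def2-TZVP//B3LYP-D3(BJ)/def2-SVP, in electronic energy in the gas phase, moves the barrier, counted from the reactant at its lowest located minimum, by 0.5 kcal/mol, which counts as about the same.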